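`C/[N+:3]([CH2-:1])=[CH:4]\C#N.C[CH:6]=[CH2:2]`

Bonds before anything else. C4-C2 forms. C1-C6 forms. Those are the two new bonds, and nothing on the list breaks outright.

Now the molecules. The ylide is `C/[N+:3]([CH2-:1])=[CH:4]\C#N`. C1 is its methylene end and carries the formal negative charge. N3 carries the formal positive charge and a methyl group. C4 bears the cyano group. The alkene is `C[CH:6]=[CH2:2]`. C2 is its methylene end, and C6 bears the methyl group.

I join the ends. C4 goes to C2, C1 goes to C6. That gives the chain C1, N3, C4, C2, C6 and back to C1, so a ring closes. The product is `C[C@H:6]1[CH2:2][C@H:4](C#N)[N:3](C)[CH2:1]1`, a five-membered ring with one nitrogen in it. Inside the alkene, C2-C6 drops to a single bond, and inside the ylide, so does N3-C4. The formal charges are gone in the drawn product. The whole step reads `C/[N+:3]([CH2-:1])=[CH:4]\C#N.C[CH:6]=[CH2:2]>>C[N:3]1[CH2:1][C@@H:6](C)[CH2:2][C@@H:4]1C#N`. The shape of the transition state is exo.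

I need energies now, so I fix the convention: what follows is electronic energy at B3LYP-D3(BJ)/def2-SVP in the gas phase wherever nothing else is named, with each barrier counted from the separated molecules. All geometries were optimised at B3LYP-D3(BJ)/def2-SVP, and every other level is a single point on them.

What is open? How high is the barrier at the geometry's own level? What does each of the other levels make of the same saddle point? By how much does each differ from the geometry's own level?

I commit to an order of levels and keep it. As for the barriers, with the saddle point and the minima on both sides kept as optimised at B3LYP-D3(BJ)/def2-SVP, the barrier in electronic energy above the separated molecules in the gas phase comes to 0.3 kcal/mol at B3LYP-D3(BJ)/def2-SVP, 7.8 kcal/mol at B3LYP/def2-SVP, 3.1 kcal/mol at B3LYP-D3(BJ)/def2-TZVP, 3.3 kcal/mol at M06-2X/def2-TZVP and 1.8 kcal/mol at ωB97X-D/def2-SVP.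

Reaction energies next, same order. At the geometry's own level the step has a reaction energy in electronic energy between the separate, relaxed molecules of the two sides at B3LYP-D3(BJ)/def2-SVP in the gas phase that comes to -56.7 kcal/mol. The next level yields a reaction energy in electronic energy between the separate, relaxed molecules of the two sides at B3LYP/def2-SVP//B3LYP-D3(BJ)/def2-SVP in the gas phase that comes to -50.6 kcal/mol. Then I find a reaction energy in electronic energy between the separate, relaxed molecules of the two sides at B3LYP-D3(BJ)/def2-TZVP//B3LYP-D3(BJ)/def2-SVP in the gas phase that comes to -50.7 kcal/mol. After that stands a reaction energy in electronic energy between the separate, relaxed molecules of the two sides at M06-2X/def2-TZVP//B3LYP-D3(BJ)/def2-SVP in the gas phase that comes to -59.5 kcal/mol. The remaining level has a reaction energy in electronic energy between the separate, relaxed molecules of the two sides at ωB97X-D/def2-SVP//B3LYP-D3(BJ)/def2-SVP in the gas phase that comes to -67.5 kcal/mol.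

Now the shifts of the barrier, one at a time. In electronic energy in the gas phase, the change from B3LYP-D3(BJ)/def2-SVP to B3LYP/def2-SVP//B3LYP-D3(BJ)/def2-SVP raises the barrier, counted from the separated molecules, by 7.5 kcal/mol. In electronic energy in the gas phase, the change from B3LYP-D3(BJ)/def2-SVP to B3LYP-D3(BJ)/def2-TZVP//B3LYP-D3(BJ)/def2-SVP raises the barrier, counted from the separated molecules, by 2.8 kcal/mol. In electronic energy in the gas phase, the change from B3LYP-D3(BJ)/def2-SVP to M06-2X/def2-TZVP//B3LYP-D3(BJ)/def2-SVP raises the barrier, counted from the separated molecules, by 3.0 kcal/mol. In electronic energy in the gas phase, the change from B3LYP-D3(BJ)/def2-SVP to ωB97X-D/def2-SVP//B3LYP-D3(BJ)/def2-SVP raises the barrier, counted from the separated molecules, by 1.5 kcal/mol.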